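Which bonds have to be made, and which broken, in `C[C:2]#[N+:4][CH2-:3].CC(=O)[C:7]#[CH:5]>>CC(=O)[C:7]1=[CH:5][CH2:3][N:4]=[C:2]1C`?

The step drawn here, read from left to right, is a 1,3-dipolar cycloaddition of a nitrile ylide to an alkyne.

Two bonds form: C2-C7 and C3-C5. No pair of atoms bonded on the left is unbonded on the right. C7-C5, the triple bond of the alkyne, is a double bond in the product, and the carbon-nitrogen triple bond of the ylide is drawn double there.

What are the two molecules on the left? The nitrile ylide is `[CH2-:3][N+:4]#[C:2]C`, with a formal positive charge on its nitrogen N4 and a formal negative charge on its methylene end C3. The alkyne is `C#CC(C)=O`, and its triple bond stands at the end of the chain.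

What sits at the reacting atoms? C2 bears a methyl group, C7 an acetyl group, C5 one hydrogen and C3 two hydrogens.

What stands on the right? The product `CC(=O)[C:7]1=[CH:5][CH2:3][N:4]=[C:2]1C` is a single molecule with no formal charges, built on a five-membered ring of C2, C7, C5, C3 and N4.

The class is one in which two molecules become one; the geometries, the harmonic frequencies and the energies all come from one level, B3LYP-D3(BJ)/def2-SVP in the gas phase; each reaction energy is the difference between the separate, relaxed molecules of the two sides: what the product side has, less what the reactant side has; free energies are for ideal gases at 298.15 K, each species at 1 atm.

The electronic reaction energy of this step, -98.5 kcal/mol, becomes -78.7 kcal/mol in free energy: the correction amounts to +19.8 kcal/mol.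

By itself the entropy term is +15.5 kcal/mol: of two molecules' translation and rotation only one molecule's is left in the product; the rest of the correction, +4.3 kcal/mol, is zero-point energy and thermal enthalpy.

Over 22,021 computed steps of every class in which two molecules become one (up to 28 non-hydrogen atoms), the middle one of the corrections is +18.1 kcal/mol; four in five stay between +16.1 kcal/mol and +19.7 kcal/mol; for a similar step of a class not counted here: add 18.1 kcal/mol to its electronic reaction energy; margin 2.0 kcal/mol. That margin comes from the classes counted, most of them cycloadditions, and does not hold for every class: many steps that join two molecules add only about 15 kcal/mol.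

Set apart as this class, 296 counted steps show a median correction of +19.5 kcal/mol, with +18.7 kcal/mol to +20.5 kcal/mol for four in five; the step told here stands inside that range.

To estimate the reaction energy in free energy of a further step of this class, add 19.5 kcal/mol to its electronic reaction energy and allow 1.0 kcal/mol, that range's farthest reach from its median; what the margin covers is the correction's spread, not the error of a reaction energy.

The coarser rule, worked on this step, gives -80.4 kcal/mol where the calculation has -78.7 kcal/mol: 1.7 kcal/mol apart, inside the coarser rule's margin of 2.0 kcal/mol.

By the class's median, -98.5 kcal/mol plus 19.5 kcal/mol, the estimate for this step is -79.0 kcal/mol: a gap of 0.3 kcal/mol to the computed -78.7 kcal/mol, inside the class's margin of 1.0 kcal/mol; of the two the class's rule lands nearer.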